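Which bonds have to be made and broken in `C/[N+:8]([CH2-:9])=[CH:3]\C#N.CC(C)(C)[C:7]#[CH:2]>>CC(C)(C)[C:7]1=[CH:2][C@H:3](C#N)[N:8](C)[CH2:9]1`, and what can I say about its reaction energy from the structures alone?

The step drawn here, read from left to right, is a 1,3-dipolar cycloaddition of an azomethine ylide to an alkyne.

Two bonds have to be made, C3-C2 and C9-C7, and each of them joins the two molecules. As drawn, no bond has to be broken outright. C3-C2 links the ring-forming carbon of the ylide that bears the cyano group to the terminal carbon of the alkyne. C9-C7 links the methylene end of the ylide to the alkyne carbon that bears the tert-butyl group.

Now the two sides. The left side holds two molecules. The ylide `[CH2-:9]/[N+:8](C)=[CH:3]/C#N` has the formal positive charge on N8, a carbon-nitrogen double bond to C3, and the formal negative charge on C9. The alkyne `[CH:2]#[C:7]C(C)(C)C` has its triple bond between C2 and C7. The right side holds one molecule, `C[N:8]1[CH2:9][C:7](C(C)(C)C)=[CH:2][C@@H:3]1C#N`, a five-membered ring with one nitrogen atom in it, and it is drawn neutral. In this product, C2-C7 is a double bond, and the carbon-nitrogen double bond of the ylide is a single bond. The cyano group and a hydrogen atom stand on C3, the methyl group stands on N8, and a hydrogen atom stands on C2. C3 is a stereocentre of the product, drawn with one configuration.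

Throughout this class two molecules become one; both reaction energies are taken between the separate, relaxed molecules of the two sides, the reactant side's energy being taken off the product side's; a single level serves throughout, B3LYP-D3(BJ)/def2-SVP in the gas phase, for geometries and harmonic frequencies too; 298.15 K, every species an ideal gas at 1 atm.

This step's reaction energy is -72.9 kcal/mol in electronic energy and -55.2 kcal/mol in free energy: a correction of +17.7 kcal/mol.

Two molecules end as one, so free motion has turned into vibration: the entropy term alone comes to +14.1 kcal/mol; the remaining +3.6 kcal/mol of the correction comes from zero-point energy and thermal enthalpy.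

Whatever the class, over 22,021 computed steps in which two molecules become one, the largest with 28 non-hydrogen atoms, around a median of +18.1 kcal/mol, four in five of the corrections lie from +16.1 kcal/mol to +19.7 kcal/mol; where no class is known, add 18.1 kcal/mol to the electronic reaction energy and keep a margin of 2.0 kcal/mol. That count is mostly of cycloadditions, though, and a whole class of any kind can lie outside its margin, often at about 15 kcal/mol.

Set apart as this class, 482 counted steps show a median correction of +17.9 kcal/mol, with +16.3 kcal/mol to +19.5 kcal/mol for four in five; this step's own correction lies inside that range.

On a further step of the class the estimate of the reaction energy in free energy is its electronic reaction energy plus 17.9 kcal/mol, give or take 1.6 kcal/mol (how far that range reaches from its median); the margins told here describe the correction's spread, not the reaction energy's accuracy.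

On this step the coarser rule gives -54.8 kcal/mol against -55.2 kcal/mol computed: 0.4 kcal/mol apart, inside the coarser rule's margin of 2.0 kcal/mol.

With the class's median instead, -72.9 kcal/mol plus 17.9 kcal/mol makes -55.0 kcal/mol, 0.2 kcal/mol away from the computed -55.2 kcal/mol, inside the class's margin of 1.6 kcal/mol; on this step the class's rule is the closer of the two.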